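By the top of the climb, which has given way further: the bond that holds the carboxylate on the ring, or the nitrogen-oxygen bond inside the ring? The step as drawn runs `Fc1c[c:10]2c(cc1-c1ccc(C(F)(F)F)cc1)[c:2]([C:4](=[O:5])[O-:3])[n:8][o:1]2>>[O:5]=[C:4]=[O:3].Fc1c[c:10]([O-:1])c([C:2]#[N:8])cc1-c1ccc(C(F)(F)F)cc1`. As drawn, from left to right, this step is a Kemp decarboxylation, in which a 1,2-benzisoxazole-3-carboxylate loses carbon dioxide as the N-O bond breaks, drawn as one step.

Start with the drawing. The reactant has a five-membered ring fused to a benzene ring. N8 and O1 are neighbours in the five-membered ring, C10 carries O1, and C2 carries the carboxylate carbon C4. The fluorine and the trifluoromethylphenyl group stand on the six-membered ring, on carbons that carry no label. Two bonds have to break, C4-C2 and N8-O1, and no bond has to form. C4 leaves with O3 and O5 as carbon dioxide, C2 and N8 end up as the cyano group, and the formal negative charge moves from O3 to O1.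

Can a single saddle point carry both breaks, or does an intermediate stand between them? In the calculation, the path has a single stage. The optimised reactant has C4-C2 at 1.53 Å at the reactant end of the path and N8-O1 at 1.41 Å. At the saddle point, the structure shows lengths of 1.79 Å for C4-C2 and 2.10 Å for N8-O1 at the transition state.

How far has each bond come there? Bond orders are Wiberg bond orders in the IAO basis and charges are IAO charges, at B3LYP-D3(BJ)/ma-def2-SVP (with p functions on hydrogen). On that scale, the bond order of N8-O1 at the transition state, 0.37, is smaller than that of C4-C2, 0.52. C4-C2 has made 43% of its change in bond order at the transition state, and N8-O1 has made 65% of its change in bond order. Along the path C4-C2 lags behind N8-O1. Where does that put the saddle point between the two ends? The transition state is central.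

Has O1 started to pick up the negative charge by this point? The calculation assigns a charge of -0.20 e on O1 at the reactant end of the path and a charge of -0.50 e on O1 at the transition state.

That leaves the question I care about when planning a reaction: how high is the climb, and where does the step finish? Unless something else is named, an energy here is an electronic energy at PBE0-D3(BJ)/def2-TZVP on geometries from B3LYP-D3(BJ)/ma-def2-SVP (with p functions on hydrogen) in a conductor-like polarizable continuum model of acetonitrile and a barrier is counted from the minimum at the reactant end of the path; the geometries were optimised in that medium too. The climb comes out as a 22.5 kcal/mol barrier in electronic energy above the minimum at the reactant end of the path at PBE0-D3(BJ)/def2-TZVP//B3LYP-D3(BJ)/ma-def2-SVP (with p functions on hydrogen) in a conductor-like polarizable continuum model of acetonitrile. The step finishes with a reaction energy that comes to -24.8 kcal/mol in electronic energy between the minima at the two ends of the path at PBE0-D3(BJ)/def2-TZVP//B3LYP-D3(BJ)/ma-def2-SVP (with p functions on hydrogen) in a conductor-like polarizable continuum model of acetonitrile.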